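Every atom keeps its partners through this step: no bond forms or breaks, and the opening and closing drawings read alike. The arrangement about a single bond is all that changes. The discussion begins with `C[C:4]([NH:1][c:3]1c(C#N)c(-c2ccccc2)c(-c2ccccc2)n1C1CCCCC1)=[O:2]`, case A, an acetamide whose nitrogen N1 sits on C3 of a pyrrole ring; that ring also bears a nitrile, a pair of phenyl groups and, on its nitrogen, a cyclohexyl group. Beside it stands `COc1ccc2nc(C)[cH:14][c:12]([NH:8][C:10]([C:7]([NH:13]c3cc(C)cc(C)c3)=[O:11])=[O:9])c2c1`, case B, an oxalamide whose nitrogen N8 sits on C12 of a quinoline ring with methoxy and methyl groups, while the other amide nitrogen, bonded to C7, carries a dimethylphenyl ring and H13. Each shows a turn around the carbon-nitrogen bond in an N-aryl amide. At the moving part the drawings share a pattern: a carbonyl carbon bonded to an amide nitrogen, and that nitrogen holding a hydrogen and an aromatic ring carbon. Both geometries and energies come from a neural network potential named OrbMol v2. The differences begin on the carbonyl carbon: C4 bears a methyl group, whereas C10 bears C7, itself a carbonyl carbon with O11, and the ring on nitrogen is a pyrrole in case A and a quinoline in case B. The scale is gas-phase electronic energy, from the starting form. The calculation gives a saddle point 15.7 kcal/mol above the start for case A and a climb of 25.2 kcal/mol to the saddle point for case B. Each barrier comes from one starting conformer only. C3 and H1 of case A trade places: C3 is on the side of O2 at the outset, H1 at the finish. C4-N1 of case A moves from 1.39 Å through 1.47 Å at the top to 1.38 Å, and counted from the start, the final form of case A is 1.0 kcal/mol higher. OrbMol v2 aims to copy ωB97M-V in def2-TZVPD. Case B offers further atoms to follow, O11 on C7 and H13 on the amide nitrogen bonded to C7. At the outset C12 of case B stands on the side of O9, and at the finish H8 does, and at the top C12 and H8 of case B straddle the carbonyl plane and lean toward O9. The dihedral angle O9-C10-N8-H8 of case B is about 180° at the outset, 51° at the top and about -10° at the finish, and at the outset the dihedral angle O9-C10-N8-C12 of case B is about 0°, at the top -69°, at the finish about -170°. C10-N8 of case B is 1.35 Å at the outset, 1.44 Å at the top and 1.38 Å at the finish, and the angle sum at N8 of case B moves from 360° through about 330° at the top to 358°. C10-O9 of case B is 1.22 Å at the outset, 1.20 Å at the top and 1.21 Å at the finish. The contact H8···O11 of case B goes from 2.1 Å at the outset to 3.5 Å at the top and to 4.3 Å at the finish, and H13···O9 of case B moves from 2.1 Å through 2.2 Å at the top to 3.5 Å. C12-N8 of case B turns as well on the way, and the twist about C12-N8 (zero when flat) of case B moves from about 5° through about 65° at the top to about 60°. The group joined through C10-C7 of case B turns as well, and C10-C7 of case B moves from 1.55 Å through 1.55 Å at the top to 1.54 Å. Counted from the start, the final form of case B is 12.8 kcal/mol higher. One transition state was computed per molecule, and others may exist. The calculation also leaves a barrier of 12.4 kcal/mol for the way back of case B. Case B has the higher barrier, 9.5 kcal/mol above that of case A. The drawings set a methyl group on C4 against an amide carbonyl on C10, and a pyrrole on N1 against a quinoline on N8. These are different molecules, so a gap in barrier need not come from the axis alone.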